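`C[CH2:1]C.C[C:3](C)(C)[CH:4]=O`

A ring of four reacting atoms, C1, H1, C3 and C4, stands at the saddle point of the step `C[CH2:1]C.C[C:3](C)(C)[CH:4]=O>>C[CH:3](C)C.C[CH:1](C)[CH:4]=O`. This step is classed by the bonds that change in it: a carbon-carbon bond forms, a carbon-hydrogen bond forms, a carbon-carbon bond breaks and a carbon-hydrogen bond breaks; the other members are steps that start from two molecules, taken from a public data set and computed anew, that share this pattern. Of a structure only the changing bonds, and which of them have an atom in common, decide on membership; 10 non-hydrogen atoms is the largest member's size.

One reactant, `C[CH2:1]C`, is propane, an alkane of three carbons. Its central carbon C1 bears two methyl groups and two hydrogens, one of which is the named H1. The other reactant, `C[C:3](C)(C)[CH:4]=O`, is pivalaldehyde. Its carbon C3 bears three methyl groups and no hydrogen, and its remaining bond joins it to C4. C4 is the aldehyde carbon, with a double bond to oxygen and one hydrogen of its own. The one oxygen of the pair stands on C4, and neither C1 nor C3 bears a heteroatom. Of the reacting carbons, C1 is a secondary carbon, C3 a quaternary carbon and C4 a carbonyl carbon. C1-H1 breaks and C3-C4 breaks. C3-H1 is a new bond in the product `C[CH:3](C)C`, isobutane, where C3 bears three methyl groups and the former H1. C4-C1 is a new bond in the product `C[CH:1](C)[CH:4]=O`, isobutyraldehyde, where C1 bears two methyl groups, one hydrogen and the aldehyde carbon C4.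

In this class two molecules meet at the saddle point; its barriers here are measured from the separated molecules, at B3LYP-D3(BJ)/def2-SVP, on that level's own geometries and harmonic frequencies, each gas ideal at 1 atm, 298.15 K. A Gibbs free energy of activation adds to the electronic barrier the changes in zero-point energy, thermal enthalpy and, times minus the temperature, entropy. In electronic energy the barrier is 78.1 kcal/mol, in free energy 87.9 kcal/mol: this step's correction comes to +9.8 kcal/mol. By itself the entropy term is +11.6 kcal/mol: two molecules that moved freely are one unit at the saddle point, and that motion is now vibration. Four in five of 85 counted steps of the class show a correction from +8.4 kcal/mol to +11.1 kcal/mol, median +9.8 kcal/mol; this step's correction lies inside that range. To estimate a further step of this class, add 9.8 kcal/mol to its electronic barrier and expect to be within 1.4 kcal/mol, as for at least four in five counted steps. On this step the rule predicts 87.9 kcal/mol, the calculation finds 87.9 kcal/mol, 0.0 kcal/mol away, inside the margin.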